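Start with the frontier orbitals of the two molecules: partner A is `O=c1o[cH:2][cH:6][cH:5][c:1]1Cl`, which bears C1, C2, C5 and C6, and partner B is `[CH:8]#[C:3]C1CC1`, which bears C3 and C8. Partner A has the HOMO of partner A at -6.7 eV at B3LYP-D3(BJ)/def2-SVP and the LUMO of partner A at -2.1 eV at B3LYP-D3(BJ)/def2-SVP. Partner B, for its part, has the HOMO of partner B at -6.8 eV at B3LYP-D3(BJ)/def2-SVP and the LUMO of partner B at 0.9 eV at B3LYP-D3(BJ)/def2-SVP. Which filled level stands closer to which empty one? The gap from the HOMO of partner A to the LUMO of partner B at B3LYP-D3(BJ)/def2-SVP, 7.6 eV, is larger than the gap from the HOMO of partner B to the LUMO of partner A at B3LYP-D3(BJ)/def2-SVP, 4.7 eV.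

What do the two molecules make of each other? The step as drawn is `O=c1o[cH:2][cH:6][cH:5][c:1]1Cl.C1CC1[C:3]#[CH:8]>>O=C1O[C@H:2]2[CH:6]=[CH:5][C@:1]1(Cl)[C:3](C1CC1)=[CH:8]2`. As drawn, from left to right, this step is a Diels-Alder reaction of a 2-pyrone with an alkyne.

Read the drawing atom by atom. Two bonds form, C1-C3 and C2-C8. Chlorine sits on C1, which is also joined to the carbonyl carbon of the ring. C2 is bonded to the ring oxygen. C3 carries the cyclopropyl ring, and C8 carries a hydrogen. Within the ring of partner A, C5-C6 rises to a double bond, while C1-C5 and C6-C2 each drop to a single bond. The triple bond C3-C8 stands as a double bond in the product. Do the two new bonds grow at one pace, with such different groups on their atoms?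

How far apart are the reacting carbons at the saddle point? The optimised structure has lengths of 2.63 Å for C1-C3 and 1.97 Å for C2-C8 at the transition state. The finished bonds stand at a C1-C3 distance of 1.55 Å at the product end of the path and a C2-C8 distance of 1.52 Å.

To follow the electrons as well as the atoms, note that the bond orders are of Wiberg's kind, in the IAO basis and the charges are IAO charges, at B3LYP-D3(BJ)/def2-SVP. Which new bond has come further? The calculation finds a bond order of 0.19 for C1-C3 at the transition state and a bond order of 0.47 for C2-C8. Along the path C1-C3 lags behind C2-C8. Does the path break into parts? Along the path the bonds change in one stage.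

Where between the two ends does the saddle point lie? On average the two forming bonds stand at 33% of their change in bond order at the transition state, and the saddle point is early.

Which partner gives electrons on the way there? Partner B has given up 0.10 e of charge at the transition state, and partner A has taken up 0.10 e of charge at the transition state.

Now the energies: read every energy as electronic energy at PBE0-D3(BJ)/def2-TZVP on geometries from B3LYP-D3(BJ)/def2-SVP in the gas phase unless the sentence names something else, and every barrier as measured from the separated molecules. How high is the climb? The step needs a barrier of 15.6 kcal/mol at PBE0-D3(BJ)/def2-TZVP//B3LYP-D3(BJ)/def2-SVP in the gas phase, in electronic energy, above the separated molecules.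

What does it cost to bend each partner into shape, and what comes back from their contact? The 20.5 kcal/mol of electronic energy to distort partner A, the 11.7 kcal/mol of electronic energy to distort partner B and the electronic interaction energy of -17.7 kcal/mol between them add up to the barrier of 14.5 kcal/mol in electronic energy above the separated molecules at B3LYP-D3(BJ)/def2-SVP in the gas phase.

Where does the step end? Its two sides stand apart by a -40.1 kcal/mol reaction energy at PBE0-D3(BJ)/def2-TZVP//B3LYP-D3(BJ)/def2-SVP in the gas phase, in electronic energy, between the separate, relaxed molecules of the two sides.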